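Bonds to be made and broken, by their labelled atoms, start from this drawing: `CC[C-:8]([CH:4]=[CH2:5])[N+:2]#[C:7]C>>CC[C:8]1=[CH:4][CH2:5][C:7](C)=[N:2]1`. The step drawn here, read from left to right, is a 1,5-electrocyclisation of a C-vinyl nitrile ylide. One bond forms as drawn, C7-C5, and no bond breaks outright. C8-C4 rises to a double bond, and C4-C5 drops to a single bond.

Now the atoms themselves. The reacting part of the reactant is an open chain of five heavy atoms, running C5, C4, C8, N2, C7, and its two ends are the atoms that have to join. C5 is a terminal methylene carbon with two hydrogens, double-bonded to C4, which carries one hydrogen. C4 is attached to C8. C8 has the formal negative charge and no hydrogen; it carries an ethyl group, the vinyl group made of C4 and C5, and N2. N2 has the formal positive charge and is triple-bonded to C7, and C7 carries a methyl group. The ethyl group stays on C8 and the methyl group stays on C7 from left to right, and no hydrogen changes its atom.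

The product has a five-membered ring made of C5, C4, C8, N2 and C7, closed by the new C7-C5 bond, and it carries no formal charges. C8 now has a double bond to C4 as well as its ethyl group, C7 has a double bond to N2 as well as its methyl group, and C5 is a ring methylene between C4 and C7.

On geometries from B3LYP-D3(BJ)/def2-SVP throughout: electronic energies in the gas phase, with barriers from the reactant at its lowest located minimum. From B3LYP/def2-SVP to B3LYP-D3(BJ)/def2-SVP this step's barrier goes from 13.9 kcal/mol to 13.2 kcal/mol: by -0.7 kcal/mol. Its class, 66 steps computed alike, has a median of -0.8 kcal/mol for that change, with eight of ten from -1.5 kcal/mol to -0.2 kcal/mol: this step lies inside that span. A next step of this class computed alike: its barrier at B3LYP/def2-SVP plus the class's median, give or take 0.7 kcal/mol, is what to expect at B3LYP-D3(BJ)/def2-SVP: it held in eight of ten or more of these steps. For this step the sum is 13.1 kcal/mol and the barrier at B3LYP-D3(BJ)/def2-SVP 13.2 kcal/mol: 0.1 kcal/mol apart, within the allowance; taken as it is, the barrier at B3LYP/def2-SVP misses that at B3LYP-D3(BJ)/def2-SVP by 0.7 kcal/mol; this step is one of the 66 steps counted.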